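`CC[NH:8][C:2]1([C:7](N)=O)[CH2:9][CH2:4][N:6]([C:1](c2nn(-c3ccc(Cl)cc3Cl)c(-c3ccc(Cl)cc3)c2Cn2cncn2)=[O:3])[CH2:5][CH2:10]1`

I start with the rings. A piperidine ring sits at the centre. Its nitrogen N6 bears the carbonyl C1, and C1 leads to a pyrazole ring. That pyrazole carries a dichlorophenyl ring on a ring nitrogen, a chlorophenyl ring on the neighbouring carbon, and a methylene arm ending in a triazole ring. Here is the drawing. `CC[NH:8][C:2]1([C:7](N)=O)[CH2:9][CH2:4][N:6]([C:1](c2nn(-c3ccc(Cl)cc3Cl)c(-c3ccc(Cl)cc3)c2Cn2cncn2)=[O:3])[CH2:5][CH2:10]1` I read the moving part: C9-C4-N6-C5-C10-C2. Opposite N6, C2 holds the ethylamino nitrogen N8 and the carboxamide carbon C7. The motion is a piperidine ring moving out of its chair. Every bond stays in place along the way. The origin of both energies and geometries is OrbMol v2 (a neural network potential).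

The forecaster began at N6, an amide nitrogen held almost planar by its link to the C1 carbonyl, and reasoned that this corner of the ring was already flattened and carried one set of torsional strain fewer, which made the ring a little easier to distort than cyclohexane. It judged that the partial double bond between C1 and N6 would stay intact, that the strain between the carbonyl substituents and C4 and C5 would change little along the way, and that the large pyrazole acyl group would simply ride along. At the far end it saw that C2 carries both N8 and C7, that one of them had to sit axial, and that the start therefore already paid some crowding from axial N8 against the axial hydrogens on C4 and C5, a modest cost with such a small nitrogen. It supposed the twist-boat would relieve part of that crowding while gaining eclipsing elsewhere, and that the geminal pair would slightly resist angle opening at C2. A weak contact between the amine hydrogen and the primary amide looked likely to survive in both forms and to cancel. It therefore placed the barrier somewhat below the cyclohexane-like value, set by a half-chair-like passage near the amide corner. It put the twist-boat above the chair, by a gap trimmed slightly by the planar nitrogen and by the relief of axial crowding.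

Now the calculation. A chair lies at the start and a twist-boat at the end. The chair is the one in which N8 on C2 is axial and C7 on C2 is equatorial. The path starts from this chair, which need not be the lower one. The ring's puckering amplitude moves from 0.58 Å through 0.60 Å at the saddle point to 0.77 Å. The departure from flat about N6-C1 measures about 5° at the saddle point. The potential imitates ωB97M-V with def2-TZVPD. On to the energies. Barriers count from the starting form, as gas-phase electronic energy. I read off a saddle point 9.0 kcal/mol above the start. The path began from one initial conformer. For the barrier the forecast stood at 9.5 kcal/mol, 0.5 kcal/mol too high. The end lies 4.0 kcal/mol above the start. For end minus start the forecast came to 4.2 kcal/mol, 0.2 kcal/mol too high. That leaves a return barrier of 5.0 kcal/mol. Other ways out of this chair, and the other chair, were not computed.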